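Here is today's reaction, so put it on the board and read it slowly: `C[C:2]#[N:4].C=[CH:7][N:6]=O>>C=[CH:7]/[C:2](C)=[N:4]\[N:6]=O`. The forecaster pictured a carbon-nitrogen triple bond inserting into a carbon-nitrogen single bond. Let us name the players. Partner A is `C=[CH:7][N:6]=O`, which bears N6 and C7, and partner B is `C[C:2]#[N:4]`, which bears C2 and N4.

Follow the labels and you can read the change yourself. C2-C7 forms and N4-N6 forms, while C7-N6 breaks. C2-N4 is a triple bond on the left of the arrow and a double bond on the right. C7 is joined to N6 in partner A and to C2 in the product. N6 keeps its oxygen, and C2 keeps its methyl group. The atoms C2, C7, N6 and N4 form a ring of four atoms at the transition state.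

Now put every number out of your mind. What would you reason from the drawing alone? The forecaster reasoned that four electrons would have to reorganise in a cramped array. It argued that a strong bond would break while the new bonds were only partly formed. With that picture the forecaster guessed a figure for the barrier above the complex of the two partners.

And where on the path should the saddle point sit? The forecaster expected conjugation to give the product moderate stabilisation. It reasoned that the two ends of the path would then lie close in energy, and that the saddle point should sit near the middle. What should the atoms look like at that point? C7-N6 should be stretched beyond a single bond, and N4-N6 should be partly formed. The forecaster guessed a length for each.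

Keep those guesses in your head and turn to the calculation. Barriers are counted from the complex of the two partners; unless something else is named they are given in electronic energy, in the gas phase, at ωB97M-V/def2-TZVP//B3LYP-D3(BJ)/def2-SVP. How high is the climb? With the saddle point and the minima on both sides kept as optimised at B3LYP-D3(BJ)/def2-SVP, the barrier in electronic energy above the complex of the two partners in the gas phase comes to 46.8 kcal/mol at B3LYP-D3(BJ)/def2-SVP, 56.2 kcal/mol at M06-2X/def2-TZVP and 55.7 kcal/mol at ωB97M-V/def2-TZVP. The blind forecast of 52.0 kcal/mol for the barrier in electronic energy above the complex of the two partners at ωB97M-V/def2-TZVP//B3LYP-D3(BJ)/def2-SVP in the gas phase lies 3.7 kcal/mol under the calculated value.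

Does the path stop anywhere on the way? Along the path the bonds change in one stage.

Consider the frontier orbitals of the two partners next. Partner A brings the HOMO of partner A at -6.2 eV at B3LYP-D3(BJ)/def2-SVP and the LUMO of partner A at -3.1 eV at B3LYP-D3(BJ)/def2-SVP. Partner B brings the HOMO of partner B at -9.0 eV at B3LYP-D3(BJ)/def2-SVP and the LUMO of partner B at 0.8 eV at B3LYP-D3(BJ)/def2-SVP. Which pairing has the narrower gap? The gap from the HOMO of partner B to the LUMO of partner A at B3LYP-D3(BJ)/def2-SVP, 6.0 eV, is smaller than the gap from the HOMO of partner A to the LUMO of partner B at B3LYP-D3(BJ)/def2-SVP, 7.0 eV.

Now the geometry, one bond at a time. What happens to the bond that breaks? The optimised structures have C7-N6 at 1.44 Å at the reactant end of the path and C7-N6 at 1.77 Å at the transition state. The forecast of 1.95 Å for C7-N6 is 0.18 Å longer than the calculated value.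

What of the new bond between N4 and N6? In the optimised structures you find N4-N6 at 1.34 Å at the product end of the path and N4-N6 at 2.01 Å at the transition state. The forecast of 1.75 Å for N4-N6 is 0.26 Å shorter than the calculated value.

For C2-C7 the structures give C2-C7 at 1.47 Å at the product end of the path and C2-C7 at 1.79 Å at the transition state.

Lengths give you one view of the saddle point, and bond orders give you another. The charges are IAO charges and the bond orders are of Wiberg's kind, in the IAO basis, at B3LYP-D3(BJ)/def2-SVP. On the forming side you find a C2-C7 bond order of 0.56 at the transition state and an N4-N6 bond order of 0.39. On the other side stand a C7-N6 bond order of 0.61 and a C2-N4 bond order of 2.23.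

And the charge between the partners? Partner A has given up 0.04 e of charge at the transition state, and partner B has taken up 0.04 e of charge at the transition state.

How far have the bonds come? C2-C7 stands at 51% of its change in bond order at the transition state, N4-N6 stands at 31% of its change in bond order, and C7-N6 stands at 44% of its change in bond order. The same structure has a synchronicity of 0.87 at the transition state. On average the three forming and breaking bonds stand at 42% of their change in bond order at the transition state. The blind forecast that the transition state would be central holds: the saddle point is central.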